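`COc1cccc([C:3](=[O:9])[SiH2:4]C)c1`

C3 is a carbonyl carbon with three neighbours: O9, Si4 and an aryl ring that carries a methoxy group meta to it. Si4 bears a methyl group and two hydrogens, and O9 has no other partner. The whole change is drawn in one line: `COc1cccc([C:3](=[O:9])[SiH2:4]C)c1>>COc1cccc([C:3][O:9][SiH2:4]C)c1`. The step drawn here, read from left to right, is a 1,2-shift of silicon from carbon to oxygen in an acylsilane.

What does the drawing commit to? Si4-O9 forms, Si4-C3 breaks, and C3-O9 drops to a single bond. C3 ends with two neighbours, O9 and the ring. A drawing leaves the price open. Two things have to be known: where the product lies against the reactant, and how high the pass between them stands.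

The forecaster reasoned that the new silicon-oxygen bond would be much stronger than the silicon-carbon bond lost. The forecaster reasoned that this gain would have to pay for the carbonyl group and for a carbene centre at C3. The forecaster expected the lone pair of O9 and the aryl ring to stabilise that centre. The forecaster concluded that this help would fall short of the carbonyl group given up, and that the product should lie above the reactant. The forecaster assumed that the carbon-oxygen pi bond would be partly broken before the silicon-oxygen bond had formed. The forecaster concluded that the barrier should exceed the reaction energy.

Those are arguments, and arguments carry no number. A barrier also means little until its terms are fixed. The setting, unless another is named: electronic energy, ωB97M-V/def2-TZVP//B3LYP-D3(BJ)/def2-SVP, the gas phase, with a barrier measured from the reactant at its lowest located minimum.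

How high, then, is the pass? The calculation arrives at a 30.5 kcal/mol barrier in electronic energy above the reactant at its lowest located minimum at ωB97M-V/def2-TZVP//B3LYP-D3(BJ)/def2-SVP in the gas phase. The blind forecast of 29.0 kcal/mol for the barrier in electronic energy above the reactant at its lowest located minimum at ωB97M-V/def2-TZVP//B3LYP-D3(BJ)/def2-SVP in the gas phase turned out 1.5 kcal/mol too low, which counts as a hit.

Is that figure a property of the saddle point, or of the method that priced it? The test is to leave the structures alone and change only the method. Level after level on the same structures (the saddle point and the minima on both sides, from B3LYP-D3(BJ)/def2-SVP), the barrier in electronic energy above the reactant at its lowest located minimum in the gas phase reads 37.5 kcal/mol at B3LYP-D3(BJ)/def2-SVP, 33.2 kcal/mol at B3LYP/6-31G(d), 34.9 kcal/mol at B3LYP-D3(BJ)/6-31G(d) and 30.5 kcal/mol at ωB97M-V/def2-TZVP. The geometries came from one of these levels, and the shifts against it can be stated on their own. With B3LYP-D3(BJ)/def2-SVP as the reference, B3LYP/6-31G(d)//B3LYP-D3(BJ)/def2-SVP gives a barrier, counted from the reactant at its lowest located minimum, that is 4.3 kcal/mol lower, in electronic energy in the gas phase. Likewise, with B3LYP-D3(BJ)/def2-SVP as the reference, B3LYP-D3(BJ)/6-31G(d)//B3LYP-D3(BJ)/def2-SVP gives a barrier, counted from the reactant at its lowest located minimum, that is 2.6 kcal/mol lower, in electronic energy in the gas phase.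

What does a surrounding medium do to the climb? Take one solvent in two models. The barrier, counted from the reactant at its lowest located minimum, moves by 0.5 kcal/mol on the way from the gas phase into a conductor-like polarizable continuum model of acetonitrile, at B3LYP-D3(BJ)/def2-SVP, in electronic energy: the two values count as about the same, and the barrier, counted from the reactant at its lowest located minimum, moves by 0.2 kcal/mol on the way from the gas phase into the SMD (solvation model based on density) continuum model of acetonitrile, at B3LYP-D3(BJ)/def2-SVP, in electronic energy: the two values count as about the same. The other solvent gets the same test. The barrier, counted from the reactant at its lowest located minimum, moves by 0.3 kcal/mol on the way from the gas phase into a conductor-like polarizable continuum model of toluene, at B3LYP-D3(BJ)/def2-SVP, in electronic energy: the two values count as about the same, and the barrier, counted from the reactant at its lowest located minimum, moves by 0.3 kcal/mol on the way from the gas phase into the SMD (solvation model based on density) continuum model of toluene, at B3LYP-D3(BJ)/def2-SVP, in electronic energy: the two values count as about the same.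

That leaves the other question: where does the step lead? The path carries a reaction energy of 26.5 kcal/mol in electronic energy between the minima at the two ends of the path at ωB97M-V/def2-TZVP//B3LYP-D3(BJ)/def2-SVP in the gas phase. The calculation also has a reaction energy of 27.4 kcal/mol in electronic energy between the reactant and the product, each at its lowest located minimum at ωB97M-V/def2-TZVP//B3LYP-D3(BJ)/def2-SVP in the gas phase. The blind forecast of 16.0 kcal/mol for the reaction energy in electronic energy between the reactant and the product, each at its lowest located minimum at ωB97M-V/def2-TZVP//B3LYP-D3(BJ)/def2-SVP in the gas phase turned out 11.4 kcal/mol too low. The step shows a reaction energy of 33.3 kcal/mol in electronic energy between the minima at the two ends of the path at B3LYP-D3(BJ)/def2-SVP in the gas phase.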